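`COc1cccc(CC[S@@H+:7][SiH2-:3])c1>>COc1cccc(CC[S:7][SiH3:3])c1`

`c1ccc(CCC[S@H+:7][SiH2-:3])cc1>>c1ccc(CCC[S:7][SiH3:3])cc1`

One class holds both reactions shown: taken from left to right as drawn, either one is a shift of a hydrogen from sulfur to silicon in the Lewis adduct of a silylene with a single thiol molecule, the second half of the insertion into the S-H bond, computed in the gas phase.

The single change between the two structures lies at the far end of the chain on S7: the 3-methoxyphenyl member carries a 3-methoxyphenyl group there, and the benzyl member carries a benzyl group, a methylene carbon joined to an unsubstituted phenyl ring. On the left-hand side of each reaction stands one molecule in which S7 is bonded to a carbon of the chain, to Si3 and to H7. S7 bears a formal positive charge, and Si3, which holds two other hydrogens, bears a formal negative charge. On the right-hand side stands one neutral molecule: S7 is bonded to the chain carbon and to Si3, and Si3 holds three hydrogens, the former H7 among them. For both members the right-hand side has the Si3-H7 bond, which the left-hand side lacks, and the S7-H7 bond is gone. The varied group stands on none of the atoms S7, Si3 and H7, and on no atom next to one of them. Two methylene carbons lie between the group and S7, on the left-hand side and the right-hand side alike.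

Either member's reaction energy is a difference between the reactant and the product, each at its lowest located minimum: right-hand side less left-hand side; only the medium changes; the reaction energies stay electronic and at B3LYP-D3(BJ)/def2-SVP; in the solvent model no structure is relaxed again: reactants and products stand as optimised in the gas phase; lower means more negative or less positive, and a lower member is named only where the two differ by more than 1.0 kcal/mol. For the reaction energy in the gas phase the calculation returns -43.9 kcal/mol for the 3-methoxyphenyl member and -43.3 kcal/mol for the benzyl member; neither is named as the lower, since 0.6 kcal/mol is too close to call. In a conductor-like polarizable continuum model of acetonitrile, -39.6 kcal/mol is computed as the reaction energy of the 3-methoxyphenyl member, -37.9 kcal/mol as that of the benzyl member, so that the 3-methoxyphenyl member lies 1.7 kcal/mol lower. The benzyl member's reaction energy less the 3-methoxyphenyl member's equals the energy of an exchange on paper, in which the benzyl member's reaction runs forwards and the 3-methoxyphenyl member's backwards. On going from the gas phase to the conductor-like model of acetonitrile the reaction energy of the 3-methoxyphenyl member shifts by +4.3 kcal/mol, the one of the benzyl member by +5.4 kcal/mol; the difference was +0.6 kcal/mol and becomes +1.7 kcal/mol: a change of 1.1 kcal/mol. From 117 reactions of this class 123 pairs were formed and counted: the median shift of a reaction energy is 4.3 kcal/mol in size, the median change of a difference 0.5 kcal/mol; eight in ten differences change by 0.9 kcal/mol or less; for the 60 pairs that can be ranked in the gas phase, the ranking in the conductor-like model of acetonitrile is the same in 38, reversed in none and too close to call in 22; this pair was itself counted for the class. If a pair is a new one of this class, estimate the difference in the conductor-like model of acetonitrile by the one in the gas phase; eight times out of ten the two lie within 0.9 kcal/mol; the lower member stays the lower in 38 of 60 pairs that can be ranked; single reaction energies are shifted at least twice as much, 4.3 kcal/mol against 0.5 kcal/mol in the median; the 0.9 kcal/mol reflects how the differences scatter, not how accurate the continuum model is. This pair's own difference changes by 1.1 kcal/mol between the two settings, outside the rule's 0.9 kcal/mol; the call is too close in the gas phase; in the conductor-like model of acetonitrile the lower reaction energy belongs to the 3-methoxyphenyl member.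

How often such an estimate holds was counted on some computed cases of the class; for further cases it may hold less often.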